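`C[C:8]1(C)[CH:1](O)[NH:6][CH2:5][CH2:7]1`

We start from the ring in which the bonds change: at the saddle point the reacting atoms C8, C1, N6, C5 and C7 form a ring of five atoms. Let us write the step out with labels on the reacting atoms: `C[C:8]1(C)[CH:1](O)[NH:6][CH2:5][CH2:7]1>>O[CH-:1][NH+:6]=[CH2:5].C[C:8](C)=[CH2:7]`.

On the left we have `C[C:8]1(C)[CH2:7][CH2:5][NH:6][CH:1]1O`, a saturated ring of five as drawn. N6 is joined to C1 and C5, and C7 is joined to C5 and C8. C1 carries the hydroxyl group and one hydrogen, and C8 carries two methyl groups. On the right the ring is gone and two molecules stand on the board, `[CH2:7]=[C:8](C)C` and `[CH2:5]=[NH+:6][CH-:1]O`. Two bonds break, C8-C1 and C7-C5. C8-C7 rises to a double bond, and C5-N6 rises to a double bond as well. The fragment with the nitrogen has formal charges, plus on N6 and minus on C1, and the hydroxyl group stays on C1.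

The saddle point and the minima on both sides were optimised at B3LYP-D3(BJ)/def2-SVP. The two other levels, B3LYP/def2-SVP and ωB97M-V/def2-TZVP, are single points on those geometries. So we have open questions in front of us. How high is the barrier for this cleavage? How far does that number differ from level to level? And what does the energy between the two ends of the path come to?

We agree on our convention here: the level is B3LYP-D3(BJ)/def2-SVP in the gas phase and the energies are given in electronic energy, unless something else is named; a barrier is counted from the minimum at the reactant end of the path. We read the shifts before any barrier, and we take the two single points in turn. To begin with, in electronic energy in the gas phase, the change from B3LYP-D3(BJ)/def2-SVP to B3LYP/def2-SVP//B3LYP-D3(BJ)/def2-SVP moves the barrier, counted from the minimum at the reactant end of the path, by 0.2 kcal/mol, which counts as about the same. Then, for the remaining level, in electronic energy in the gas phase, the change from B3LYP-D3(BJ)/def2-SVP to ωB97M-V/def2-TZVP//B3LYP-D3(BJ)/def2-SVP raises the barrier, counted from the minimum at the reactant end of the path, by 11.3 kcal/mol.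

Now we write the barriers themselves on the board, with the geometry's own level at the head of the line and the single points in the order we have just used. The barrier in electronic energy above the minimum at the reactant end of the path in the gas phase, always with the saddle point and the minima on both sides as optimised at B3LYP-D3(BJ)/def2-SVP, comes to 68.1 kcal/mol at B3LYP-D3(BJ)/def2-SVP, 68.0 kcal/mol at B3LYP/def2-SVP and 79.4 kcal/mol at ωB97M-V/def2-TZVP.

We turn to the two ends of the path, and we keep the order of levels. For the level of the geometry, the step comes with a reaction energy in electronic energy between the minima at the two ends of the path at B3LYP-D3(BJ)/def2-SVP in the gas phase that comes to 64.1 kcal/mol. Next on the board we write a reaction energy in electronic energy between the minima at the two ends of the path at B3LYP/def2-SVP//B3LYP-D3(BJ)/def2-SVP in the gas phase that comes to 61.9 kcal/mol. The line closes with a reaction energy in electronic energy between the minima at the two ends of the path at ωB97M-V/def2-TZVP//B3LYP-D3(BJ)/def2-SVP in the gas phase that comes to 74.7 kcal/mol.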